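The tert-butyl member is drawn as `CC[C:2]#[N+:1][CH2-:4].CC(C)(C)[C:7]#[CH:3]>>CC[C:2]1=[N:1][CH2:4][C:7](C(C)(C)C)=[CH:3]1`, and the 4-methoxyphenyl member as `CC[C:2]#[N+:1][CH2-:4].COc1ccc([C:7]#[CH:3])cc1>>CC[C:2]1=[N:1][CH2:4][C:7](c2ccc(OC)cc2)=[CH:3]1`. Taken from left to right as drawn, the one reaction is a 1,3-dipolar cycloaddition of a nitrile ylide to an alkyne and so is the other.

The tert-butyl member and the 4-methoxyphenyl member have the same nitrile ylide on the left-hand side: C2 carries an ethyl group and a triple bond to N1, and N1 is bonded to the methylene carbon C4. N1 bears the formal positive charge and C4 the formal negative one. The other molecule on the left is a terminal alkyne, in which C3 carries the hydrogen and C7 the substituent. The right-hand side of each reaction is one neutral molecule with a five-membered ring. Two bonds form, C2-C3 and C4-C7, and they close the ring through C2, N1, C4, C7 and C3. C3-C7 drops to a double bond. N1 and C2, triply bonded on the left, are doubly bonded on the right. The formal charges on N1 and C4 are gone.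

The one group that is changed is the substituent on C7. In the tert-butyl member it is a tert-butyl group, bonded through its quaternary carbon. In the 4-methoxyphenyl member it is a 4-methoxyphenyl group, bonded through a ring carbon, and its methoxy group stands on the ring position opposite that carbon, at a remove from C7. On both sides of each reaction the group stands directly on C7, an atom whose bonds change: on the left at the alkyne, on the right at the ring carbon bonded to C4 and doubly bonded to C3.

Reaction energies are ranked with their signs, the more negative being the lower, and not ranked at 1.0 kcal/mol or less apart; either member's reaction energy is a difference between the separate, relaxed molecules of the two sides: right-hand side less left-hand side; reactants and products keep their gas-phase structures, and the solvent model is applied to these in a single-point calculation; the reaction energies compared are electronic ones, from the single level B3LYP-D3(BJ)/def2-SVP. In the gas phase the tert-butyl member shows a reaction energy of -93.2 kcal/mol, the 4-methoxyphenyl member one of -94.4 kcal/mol; the two differ by 1.2 kcal/mol, with the 4-methoxyphenyl member the lower. The tert-butyl member has a reaction energy of -92.3 kcal/mol in a conductor-like polarizable continuum model of acetonitrile, the 4-methoxyphenyl member one of -93.8 kcal/mol; the difference comes to 1.5 kcal/mol, and the lower value belongs to the 4-methoxyphenyl member. On paper, the 4-methoxyphenyl member's reaction forwards and the tert-butyl member's backwards add up to an exchange, whose energy is the 4-methoxyphenyl member's reaction energy less the tert-butyl member's. The step from the gas phase to the conductor-like model of acetonitrile changes the reaction energy of the tert-butyl member by +0.9 kcal/mol and that of the 4-methoxyphenyl member by +0.6 kcal/mol; the difference between the two changes by 0.3 kcal/mol, from -1.2 kcal/mol to -1.5 kcal/mol. Within the class (175 counted pairs from 187 reactions), one reaction energy shifts by 1.0 kcal/mol and a pair's difference by 0.3 kcal/mol (median sizes); in eight pairs out of ten the difference changes by 0.6 kcal/mol at most; a lower member can be named in the gas phase in 99 pairs: in the conductor-like model of acetonitrile the same member is lower in 87, the other in none, and the call is too close in 12; that count includes this pair. On a further pair from this class, take the difference in the conductor-like model of acetonitrile to be its value in the gas phase: within 0.6 kcal/mol of that value eight times out of ten; the ranking is kept in 87 of 99 ranked pairs; single reaction energies are shifted at least twice as much, 1.0 kcal/mol against 0.3 kcal/mol in the median; the 0.6 kcal/mol reflects how the differences scatter, not how accurate the continuum model is. This pair's own difference changes by 0.3 kcal/mol between the two settings, within the rule's 0.6 kcal/mol; the ranking is the same both times: the 4-methoxyphenyl member lies lower in the gas phase and in the conductor-like model of acetonitrile.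

How often such an estimate holds was counted on some computed cases of the class; for further cases it may hold less often.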